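`C/[CH:1]=[CH:5]/[CH:3]=[CH:8]/Cl.FC(F)(F)[CH:9]=[O:6]>>C[C@H:1]1[CH:5]=[CH:3][C@@H:8](Cl)[O:6][C@H:9]1C(F)(F)F`

`C/[CH:1]=[CH:5]/[CH:3]=[CH:8]/C#N.FC(F)(F)[CH:9]=[O:6]>>C[C@H:1]1[CH:5]=[CH:3][C@@H:8](C#N)[O:6][C@H:9]1C(F)(F)F`

Each of the two reactions drawn here, read from left to right, is a hetero-Diels-Alder reaction of a diene with a heterodienophile.

What stays the same in the chloro member and the cyano member: the partner is trifluoroacetaldehyde, with a carbon-oxygen double bond between C9 and O6 and a trifluoromethyl group on C9. The diene unit is the chain C1, C5, C3, C8, with double bonds at C1-C5 and C3-C8 and a methyl group on C1. In both reactions, C1-C9 forms and C8-O6 forms, and no bond breaks. C9-O6 drops to a single bond, and so do C1-C5 and C3-C8, while C5-C3 rises to a double bond.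

The one group that is changed stands on C8: a chlorine atom in the chloro member, a cyano group in the cyano member. So it sits directly on a reacting atom, one end of the diene unit, which gains the new bond to O6. The cyano group is attached through its carbon, and its triple bond is untouched.

Each product is a six-membered ring of C1, C5, C3, C8, O6 and C9, with one ring oxygen and its double bond at C5-C3. The methyl group stays on C1, the trifluoromethyl group on C9, and the chlorine atom or cyano group on C8, next to the ring oxygen.

A gap is called only where it is larger than 1.0 kcal/mol; the geometries come from B3LYP-D3(BJ)/def2-SVP for both kinds of energy, the harmonic frequencies from the same level; both members' barriers are counted from the separated molecules; the level B3LYP-D3(BJ)/def2-SVP and the gas phase hold for every barrier here; 298.15 K and 1 atm, ideal gas, are the conditions of the free energies; two freely moving molecules have become one body at the saddle point, which trades translation and rotation for vibration, and the free energy counts this trade where the electronic energy does not.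

The chloro member's barrier stands at 11.6 kcal/mol and the cyano member's at 16.5 kcal/mol in electronic energy; between the two lies a gap of 4.9 kcal/mol, the chloro member being the lower.

In free energy the calculation gives 27.6 kcal/mol for the chloro member and 32.6 kcal/mol for the cyano member, a gap of 5.0 kcal/mol with the chloro member as the lower.

Between electronic energy and free energy the two barriers move by +16.0 kcal/mol (the chloro member) and +16.1 kcal/mol (the cyano member); with its sign, as the cyano member's barrier less the chloro member's, the gap reads +4.9 kcal/mol and then +5.0 kcal/mol: a move of 0.1 kcal/mol.

For the 509 pairs counted in this class, which 516 reactions make up, the median size of a barrier's move is 15.2 kcal/mol, that of a gap's move 0.4 kcal/mol; 0.7 kcal/mol or less holds for eight of ten gaps; the order that is called in electronic energy, in 357 pairs, stands in free energy in 325, is turned round in none and is too close to call in 32; this pair is one of those counted.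

Should a further pair of this class come up, the gap in free energy is usually found within 0.7 kcal/mol of the gap in electronic energy; a single barrier is another matter: its median move, 15.2 kcal/mol, is at least twice the gap's, 0.4 kcal/mol; these numbers are on the change of the kind of energy alone, not on how true the harmonic treatment is.

Worked on this pair: a move of 0.1 kcal/mol, within the 0.7 kcal/mol that eight of ten keep; the order of the two holds, with the chloro member the lower in electronic energy as in free energy.

How often such an estimate holds was counted on some computed cases of the class; for further cases it may hold less often.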